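Which bonds have to be made and broken in `CCOC(=O)[C:8](=[CH2:4])[CH2:6][O:9][S@:1](C)=O>>CCOC(=O)[C:8]([CH2:4][S:1](C)(=O)=[O:9])=[CH2:6]`? You have to make C4-S1 and break C6-O9. The step drawn here, read from left to right, is a [2,3] rearrangement of an allyl sulfinate to an allyl sulfone. Now look at the reactant. What do you find at C8? It carries the ethyl ester group, stands in a double bond to the methylene end C4, and is joined by a single bond to C6, a second methylene carbon. C6 holds O9, and O9 is joined by a single bond to S1. What sits on S1? A methyl group and a doubly bonded oxygen, and the drawing fixes the configuration at this stereocentre. At the saddle point, C4, C8, C6, O9 and S1 form a ring of five atoms. And what is new in the product? C4-S1 is the new bond, C8-C6 rises to a double bond, C4-C8 drops to a single bond, and O9-S1 rises to a double bond. S1 now bears two doubly bonded oxygens, the methyl group and C4, and C6 is now a methylene end. Gas phase, electronic energies, barriers from the reactant at its lowest located minimum; the geometries come from B3LYP-D3(BJ)/def2-SVP. Between B3LYP-D3(BJ)/def2-SVP and B3LYP-D3(BJ)/def2-TZVP this step's barrier moves by -8.0 kcal/mol: from 34.3 kcal/mol to 26.3 kcal/mol. Computed alike, 98 steps of its class show a median move of -7.1 kcal/mol; eight of ten moves range from -7.8 kcal/mol to -6.1 kcal/mol: this step lies under the lower end of that span. For a next step of this class computed alike, add the class's median to its barrier at B3LYP-D3(BJ)/def2-SVP and allow 1.0 kcal/mol either way for the barrier at B3LYP-D3(BJ)/def2-TZVP: in the class itself that held for eight of ten or more of the steps. This step's own barriers, 34.3 kcal/mol at B3LYP-D3(BJ)/def2-SVP and 26.3 kcal/mol at B3LYP-D3(BJ)/def2-TZVP, differ by 8.0 kcal/mol; after the median is added the sum, 27.2 kcal/mol, stands 0.9 kcal/mol away, within the allowance; the allowance is the longer of the span's two sides from the median, so a step beyond the end nearer the median can still lie within the allowance. This step is one of the 98 steps counted.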